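`N#C[C:1]([CH:9]=[CH2:8])=[CH2:3].C[C:7]([N+](=O)[O-])=[CH2:5]>>C[C@:7]1([N+](=O)[O-])[CH2:3][C:1](C#N)=[CH:9][CH2:8][CH2:5]1`

`C[C:1]([CH:9]=[CH2:8])=[CH2:3].C[C:7]([N+](=O)[O-])=[CH2:5]>>C[C:1]1=[CH:9][CH2:8][CH2:5][C@@:7](C)([N+](=O)[O-])[CH2:3]1`

Read from left to right, both reactions drawn here are of one class: each is a Diels-Alder reaction.

In the cyano member and the methyl member alike, one of the two molecules is the same nitroalkene. Its double bond joins the methylene end C5 to C7, and C7 carries a methyl group and a nitro group. The other molecule is a diene with a four-carbon chain running C3, C1, C9, C8, with double bonds at C1-C3 and C8-C9 and a single bond at C9-C1.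

The same bonds change in both reactions. Two bonds form, C8-C5 and C3-C7, each joining an end of the diene to an end of the alkene. No bond breaks outright. C1-C3, C8-C9 and C5-C7 each drop to a single bond, and C9-C1 rises to a double bond.

The one group that is changed sits on C1: a cyano group in the cyano member, a methyl group in the methyl member. C1 is an inner carbon of the diene and gets no new bond to the alkene. It stands next to C3, which does.

Each product is a six-membered ring of C1, C3, C7, C5, C8 and C9, a cyclohexene with its ring double bond at C9-C1. The changed group stays on C1, and C7 keeps its methyl and nitro groups, with C3 between C7 and C1.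

At 1.0 kcal/mol or less a gap counts as too close to call; each structure is the one optimised at B3LYP-D3(BJ)/def2-SVP, whatever the level of its energy; for either member a barrier is the height above the separated molecules; the kind of energy and the medium stay the same throughout: electronic energy, in the gas phase. The members are compared by their endo transition states, and the exo ones are left out.

For the cyano member the barrier at B3LYP-D3(BJ)/def2-SVP is 11.2 kcal/mol, for the methyl member it is 9.2 kcal/mol; the methyl member's is the lower by 2.0 kcal/mol.

The cyano member comes to a barrier of 15.6 kcal/mol at B3LYP-D3(BJ)/def2-TZVP, the methyl member to one of 14.0 kcal/mol: the two lie 1.6 kcal/mol apart, and the methyl member has the lower barrier.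

Set against B3LYP-D3(BJ)/def2-SVP, B3LYP-D3(BJ)/def2-TZVP moves the cyano member's barrier by +4.4 kcal/mol and the methyl member's by +4.8 kcal/mol; with its sign, as the methyl member's barrier less the cyano member's, the gap reads -2.0 kcal/mol and then -1.6 kcal/mol: a move of 0.4 kcal/mol.

With 3,505 pairs of 3,749 reactions of this class counted, 4.1 kcal/mol is the median size of a barrier's move and 0.3 kcal/mol that of a gap's; eight of ten gaps move by 0.7 kcal/mol or less; where the gap is called at B3LYP-D3(BJ)/def2-SVP, in 2,051 pairs, the order holds at B3LYP-D3(BJ)/def2-TZVP in 1,809, turns in 2 and is too close to call in 240; this pair is one of those counted.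

Turning to a further pair of the class, the gap at B3LYP-D3(BJ)/def2-TZVP is estimated as the gap at B3LYP-D3(BJ)/def2-SVP, plus or minus 0.7 kcal/mol in eight cases of ten; the barriers themselves move at least twice as far: 4.1 kcal/mol in the median against 0.3 kcal/mol; what is counted is what the change of level does to a pair's gap, not the error of either level.

This pair's own move of the gap, 0.4 kcal/mol, lies within the 0.7 kcal/mol that covers eight cases of ten; and the order stands: the lower barrier is the methyl member's at B3LYP-D3(BJ)/def2-SVP and at B3LYP-D3(BJ)/def2-TZVP.

How often such an estimate holds was counted on some computed cases of the class; for further cases it may hold less often.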